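In the reaction as drawn, `CC[C:8]1=[CH:1][CH:2]=[CH:6]C1.N#C[C:9]#[CH:5]>>CC[C@@:8]12C[C@@H:6]([CH:2]=[CH:1]1)[C:9](C#N)=[CH:5]2`, an ethyl group sits on one reacting carbon of the ring and a cyano group on one reacting carbon of the triple bond. As drawn, from left to right, this step is a Diels-Alder reaction with an alkyne as the dienophile.

The diene is a five-membered carbocycle. C8 carries the ethyl group and is double-bonded to C1; C1 is singly bonded to C2, and C2 is double-bonded to C6. Each of C1, C2 and C6 bears one hydrogen. The one ring carbon without a label is a methylene group, bonded to both C6 and C8, and it closes the ring. The two ends of the diene, C8 and C6, are thus linked by two routes: through this methylene group and through C1 and C2.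

The dienophile is a chain of three carbon atoms ending in nitrogen. C5 bears one hydrogen, C9 bears the cyano group, and the two are joined by the triple bond.

Two bonds form: C8-C5 joins the ethyl-bearing ring carbon to the hydrogen-bearing carbon of the dienophile, and C6-C9 joins the opposite end of the diene to the cyano-bearing carbon. C8-C1 drops to a single bond, and C2-C6 drops to a single bond. C1-C2 rises to a double bond. C5-C9 drops to a double bond.

New in the product is a six-membered carbocycle of C8, C1, C2, C6, C9 and C5, bridged between C8 and C6 by the methylene group. C8 bears the ethyl group and C6 a hydrogen; C1, C2 and C5 each bear a hydrogen, and C9 bears the cyano group.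

Gas phase, electronic energies, barriers from the separated molecules; the geometries come from B3LYP-D3(BJ)/def2-SVP. This step's barrier reads 10.1 kcal/mol at B3LYP-D3(BJ)/def2-SVP and 12.7 kcal/mol at B3LYP-D3(BJ)/def2-TZVP, a move by +2.6 kcal/mol. Of its class 78 steps are computed alike: for them that move has a median of +2.5 kcal/mol, and eight of ten lie between +1.6 kcal/mol and +3.1 kcal/mol: this step lies inside that span. Add the class's median to a barrier at B3LYP-D3(BJ)/def2-SVP: in eight of ten or more of these steps the sum lay within 0.9 kcal/mol of the barrier at B3LYP-D3(BJ)/def2-TZVP; on a next step of the class allow for as much. For this step the sum is 12.6 kcal/mol and the barrier at B3LYP-D3(BJ)/def2-TZVP 12.7 kcal/mol: 0.1 kcal/mol apart, within the allowance; taken as it is, the barrier at B3LYP-D3(BJ)/def2-SVP misses that at B3LYP-D3(BJ)/def2-TZVP by 2.6 kcal/mol; this step is itself among the 78 steps counted.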